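The step `C[C:2](=[CH2:1])[C:8](C#N)=[N+:4]=[N-:7]>>C[C:2]1=[C:8](C#N)[N:4]=[N:7][CH2:1]1` has one bond to make, C1-N7, and the drawing marks no bond as broken. C1 is the methylene end of the alkene, and N7 is the terminal nitrogen of the diazo group; N7 carries the formal negative charge and N4 the formal positive one. C2 bears the methyl group and C8 the cyano group. As the new bond closes, C1-C2 and C8-N4 drop to single bonds and C2-C8 rises to a double bond. The formal charges of the reactant are gone in the product. The product `CC1=C(C#N)N=NC1` contains a five-membered ring. The step drawn here, read from left to right, is a 1,5-electrocyclisation of a vinyldiazo compound to a 3H-pyrazole.

Several questions stand open once the structures are read. How high is the barrier of this step? From which minimum is it counted, and what does a second starting point make of the number? How far does the number move when the same structures are taken to other levels of theory, and how far when a continuum medium surrounds them?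

Barriers are counted from the reactant at its lowest located minimum; unless something else is named they are given in electronic energy, in the gas phase, at ωB97M-V/def2-TZVP//B3LYP-D3(BJ)/def2-SVP. The step then faces a barrier in electronic energy above the reactant at its lowest located minimum at ωB97M-V/def2-TZVP//B3LYP-D3(BJ)/def2-SVP in the gas phase that comes to 25.4 kcal/mol. The next question is the starting point. The path of the step has a minimum of its own at its reactant end. The same saddle point has a barrier in electronic energy above the minimum at the reactant end of the path at ωB97M-V/def2-TZVP//B3LYP-D3(BJ)/def2-SVP in the gas phase that comes to 25.5 kcal/mol.

Next comes the level of theory, with the geometries held in place. Keeping the structures of the saddle point and of the minima on both sides as B3LYP-D3(BJ)/def2-SVP gave them, the barrier in electronic energy above the reactant at its lowest located minimum in the gas phase is 24.3 kcal/mol at B3LYP-D3(BJ)/def2-SVP, 27.8 kcal/mol at M06-2X/6-311+G(d,p), 25.8 kcal/mol at ωB97X-D/6-311+G(d,p), 26.6 kcal/mol at ωB97X-D/def2-TZVP and 25.4 kcal/mol at ωB97M-V/def2-TZVP. Each of these numbers can also be set against the level that produced the geometries. Against that reference, in electronic energy in the gas phase, the change from B3LYP-D3(BJ)/def2-SVP to M06-2X/6-311+G(d,p)//B3LYP-D3(BJ)/def2-SVP raises the barrier, counted from the reactant at its lowest located minimum, by 3.5 kcal/mol. On the same structures, in electronic energy in the gas phase, the change from B3LYP-D3(BJ)/def2-SVP to ωB97X-D/6-311+G(d,p)//B3LYP-D3(BJ)/def2-SVP raises the barrier, counted from the reactant at its lowest located minimum, by 1.5 kcal/mol, and in electronic energy in the gas phase, the change from B3LYP-D3(BJ)/def2-SVP to ωB97X-D/def2-TZVP//B3LYP-D3(BJ)/def2-SVP raises the barrier, counted from the reactant at its lowest located minimum, by 2.3 kcal/mol.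

The last question concerns the surroundings of the molecule. Going from the gas phase to a conductor-like polarizable continuum model of acetonitrile at B3LYP-D3(BJ)/def2-SVP, in electronic energy, moves the barrier, counted from the reactant at its lowest located minimum, by 0.1 kcal/mol, which counts as about the same, and going from the gas phase to the SMD (solvation model based on density) continuum model of acetonitrile at B3LYP-D3(BJ)/def2-SVP, in electronic energy, moves the barrier, counted from the reactant at its lowest located minimum, by 0.9 kcal/mol, which counts as about the same. With the other solvent, going from the gas phase to a conductor-like polarizable continuum model of toluene at B3LYP-D3(BJ)/def2-SVP, in electronic energy, moves the barrier, counted from the reactant at its lowest located minimum, by 0.1 kcal/mol, which counts as about the same, and going from the gas phase to the SMD (solvation model based on density) continuum model of toluene at B3LYP-D3(BJ)/def2-SVP, in electronic energy, moves the barrier, counted from the reactant at its lowest located minimum, by 0.6 kcal/mol, which counts as about the same.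

The step ends with a -8.2 kcal/mol reaction energy in electronic energy between the minima at the two ends of the path at B3LYP-D3(BJ)/def2-SVP in the gas phase. The same step shows a -14.2 kcal/mol reaction energy in electronic energy between the minima at the two ends of the path at ωB97M-V/def2-TZVP//B3LYP-D3(BJ)/def2-SVP in the gas phase.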